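All that a blind forecast could draw on were the structures, the bonds that change, the level and the medium, and it could see no number of the calculation. The reaction as drawn is `C[c:6]1[n:11][n:3][cH:10][n:1][n:4]1.CCO[C:2]#[CH:9]>>CCO[C:2]1=[CH:9][C@H:10]2[N:3]=[N:11][C@:6]1(C)[N:4]=[N:1]2`. The step drawn here, read from left to right, is a Diels-Alder reaction of an azine with an alkyne. Partner A is `C[c:6]1[n:11][n:3][cH:10][n:1][n:4]1`, which bears N1, N3, N4, C6, C10 and N11, and partner B is `[CH:9]#[C:2]OCC`, which bears C2 and C9. Partner A is a six-membered ring of four nitrogens and two carbons, with a methyl group on C6 and a hydrogen on C10. Partner B is an alkyne with an ethoxy group on C2 and a hydrogen on C9. In the product `CCO[C:2]1=[CH:9][C@H:10]2[N:3]=[N:11][C@:6]1(C)[N:4]=[N:1]2`, C6-C2 and C10-C9 are new bonds, C2-C9 has dropped from a triple to a double bond, and N4-N1 and N11-N3 are each drawn double.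

The forecaster reasoned that a very low-lying empty orbital of partner A would drive the step. It argued that the barrier would depend on how well partner B could donate electrons into the ring carbons. The forecaster thought the ethoxy group on C2 would make partner B strongly donating and would put the nucleophilic end at C9. It judged C10 the more electrophilic ring carbon because the methyl group on C6 would be mildly donating. C9 and C10 should therefore pair up. C10-C9 should then be the shorter bond at the saddle point, and C6-C2 should still be long because it would join the oxygen-bearing carbon to the methyl-bearing carbon. The barrier should lie below that of an unactivated alkyne and above that of a strongly nucleophilic enamine. Two sigma bonds forming from a pi system should release a large amount of energy, and the forecaster concluded that the transition state would be early with both forming bonds still long against their product values.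

Now the energies. The setting, unless another is named: electronic energy, ωB97M-V/def2-TZVP//B3LYP-D3(BJ)/def2-SVP, the gas phase, with a barrier measured from the separated molecules. Over the whole step the calculation gives a -48.8 kcal/mol reaction energy at ωB97M-V/def2-TZVP//B3LYP-D3(BJ)/def2-SVP in the gas phase, in electronic energy, between the separate, relaxed molecules of the two sides. Level after level on the same structures (the saddle point and the minima on both sides, from B3LYP-D3(BJ)/def2-SVP), the barrier in electronic energy above the separated molecules in the gas phase reads 12.2 kcal/mol at B3LYP-D3(BJ)/def2-SVP, 19.3 kcal/mol at B3LYP/6-31G(d), 16.7 kcal/mol at M06-2X/6-311+G(d,p), 16.3 kcal/mol at ωB97X-D/def2-SVP and 18.7 kcal/mol at ωB97M-V/def2-TZVP. The blind forecast of 17.0 kcal/mol for the barrier in electronic energy above the separated molecules at ωB97M-V/def2-TZVP//B3LYP-D3(BJ)/def2-SVP in the gas phase lies 1.7 kcal/mol under the calculated value and counts as a hit.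

The next question concerns the geometry of the saddle point. The optimised structure has C10-C9 at 1.96 Å at the transition state. The forecast of 2.15 Å for C10-C9 is 0.19 Å longer than the calculated value. The other new bond stands at C6-C2 at 2.53 Å. The forecast of 2.75 Å for C6-C2 is 0.22 Å longer than the calculated value. The finished bicycle has C10-C9 at 1.49 Å at the product end of the path and C6-C2 at 1.50 Å.

Bending the partners into these shapes has a price: the electronic distortion energy of partner B at B3LYP-D3(BJ)/def2-SVP in the gas phase, 10.9 kcal/mol, is smaller than that of partner A, 18.9 kcal/mol. Contact between them then contributes an electronic interaction energy of -17.5 kcal/mol between the two distorted partners at the transition state at B3LYP-D3(BJ)/def2-SVP in the gas phase. Turning to the frontier orbitals, the gap from the HOMO of partner B to the LUMO of partner A at B3LYP-D3(BJ)/def2-SVP, 3.5 eV, is smaller than the gap from the HOMO of partner A to the LUMO of partner B at B3LYP-D3(BJ)/def2-SVP, 7.8 eV.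

What remains is how far the bonding has moved. Charges are IAO charges and bond orders are Wiberg bond orders in the IAO basis, at B3LYP-D3(BJ)/def2-SVP. Partner B has given up 0.19 e of charge at the transition state. The forming bonds show a bond order of 0.45 for C10-C9 at the transition state and a bond order of 0.17 for C6-C2. In the ring, the two nitrogen pairs stand at a bond order of 1.56 for N4-N1 and a bond order of 1.57 for N11-N3. C10-C9 has covered 43% of the way to its product bond order, and C6-C2 has covered 17% of the way to its product bond order. The two forming bonds have made 30% of their change in bond order on average. As to the place of the saddle point on the path, the blind forecast that the transition state would be early holds: this is an early transition state.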